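I start from the drawing: `[CH:2]#[N+:5][NH-:7].COc1cccc([C:4]#[CH:3])c1>>COc1cccc(-[c:4]2[cH:2][n:5][nH:7][cH:3]2)c1`.

On the left, C2 carries one hydrogen and is triply bonded to N5. N5 bears the positive formal charge. N7 bears the negative formal charge and one hydrogen. In the other molecule, C3 is the alkyne end with its one hydrogen. C4 carries the aryl ring, and that ring has a methoxy group meta to the alkyne.

As drawn, from left to right, this step is a 1,3-dipolar cycloaddition of a nitrile imine to an alkyne.

Two bonds form: C2-C4 and N7-C3. The product ring as drawn has five atoms: C4, C2, N5, N7 and C3. C4 keeps the aryl ring. N7 keeps its hydrogen, and C2 and C3 keep theirs.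

Now the saddle point between the two sides. At it the reacting atoms form a ring of five atoms. I take its geometry, and the minima on both sides, as optimised at B3LYP-D3(BJ)/def2-SVP. Every other level here is a single point on those geometries.

So the questions are open. How high is the barrier at each level? How far does each level stand from the geometry's own level? What is the reaction energy at each level?

I fix the convention now: unless something else is named, an energy here is an electronic energy at B3LYP-D3(BJ)/def2-SVP in the gas phase and a barrier is counted from the separated molecules.

The shifts come ahead of the barriers. I go one functional at a time, and one basis set at a time inside each. The first change is a change of basis set alone. With B3LYP-D3(BJ)/def2-SVP as the reference, B3LYP-D3(BJ)/def2-TZVP//B3LYP-D3(BJ)/def2-SVP gives a barrier, counted from the separated molecules, that is 2.0 kcal/mol higher, in electronic energy in the gas phase.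

Now I change the functional. With B3LYP-D3(BJ)/def2-SVP as the reference, M06-2X/6-311+G(d,p)//B3LYP-D3(BJ)/def2-SVP gives a barrier, counted from the separated molecules, that is 2.1 kcal/mol higher, in electronic energy in the gas phase.

I stay with that name and change the basis set. With B3LYP-D3(BJ)/def2-SVP as the reference, M06-2X/def2-TZVP//B3LYP-D3(BJ)/def2-SVP gives a barrier, counted from the separated molecules, that is 4.0 kcal/mol higher, in electronic energy in the gas phase.

Another functional now, on the basis set of the geometry's own level. With B3LYP-D3(BJ)/def2-SVP as the reference, PBE0-D3(BJ)/def2-SVP//B3LYP-D3(BJ)/def2-SVP moves the barrier, counted from the separated molecules, by no more than 0.8 kcal/mol, in electronic energy in the gas phase: the two values count as about the same.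

One functional remains. With B3LYP-D3(BJ)/def2-SVP as the reference, ωB97X-D/6-311+G(d,p)//B3LYP-D3(BJ)/def2-SVP gives a barrier, counted from the separated molecules, that is 2.8 kcal/mol higher, in electronic energy in the gas phase.

Those were differences. What are the barriers themselves, in the same order of levels? The barrier in electronic energy above the separated molecules in the gas phase, always with the saddle point and the minima on both sides as optimised at B3LYP-D3(BJ)/def2-SVP, comes to 7.4 kcal/mol at B3LYP-D3(BJ)/def2-SVP, 9.4 kcal/mol at B3LYP-D3(BJ)/def2-TZVP, 9.5 kcal/mol at M06-2X/6-311+G(d,p), 11.4 kcal/mol at M06-2X/def2-TZVP, 6.6 kcal/mol at PBE0-D3(BJ)/def2-SVP and 10.2 kcal/mol at ωB97X-D/6-311+G(d,p).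

Now the other end of the path, level by level, in that same order. I begin at the reference and write down a -109.0 kcal/mol reaction energy between the separate, relaxed molecules of the two sides, in electronic energy at B3LYP-D3(BJ)/def2-SVP in the gas phase. The change of basis set gives a -100.9 kcal/mol reaction energy between the separate, relaxed molecules of the two sides, in electronic energy at B3LYP-D3(BJ)/def2-TZVP//B3LYP-D3(BJ)/def2-SVP in the gas phase. Next in line stands a -109.2 kcal/mol reaction energy between the separate, relaxed molecules of the two sides, in electronic energy at M06-2X/6-311+G(d,p)//B3LYP-D3(BJ)/def2-SVP in the gas phase. The same name with the other basis set brings a -107.2 kcal/mol reaction energy between the separate, relaxed molecules of the two sides, in electronic energy at M06-2X/def2-TZVP//B3LYP-D3(BJ)/def2-SVP in the gas phase. Then comes a -120.3 kcal/mol reaction energy between the separate, relaxed molecules of the two sides, in electronic energy at PBE0-D3(BJ)/def2-SVP//B3LYP-D3(BJ)/def2-SVP in the gas phase. Last in my order I reach a -111.2 kcal/mol reaction energy between the separate, relaxed molecules of the two sides, in electronic energy at ωB97X-D/6-311+G(d,p)//B3LYP-D3(BJ)/def2-SVP in the gas phase.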